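Each molecule here is built on a pair of benzene rings joined by a single bond, and that bond is the axis of the motion. Behind both geometries and energies stands OrbMol v2, a neural network potential. In `Clc1[c:8]([c:4]([cH:7]c(c1)Cl)-[c:6]1[cH:9]cc(F)c[c:5]1[CH3:3])/[CH:1]=C/[C@@H]1C[C@H](CC(O1)=O)O`, compound P, the rings meet at C6-C4. The ring of C4 carries two chlorine atoms and, at C8, an alkene chain that ends in a lactone ring with a hydroxy group. The ring of C6 carries a methyl group at C5 and a fluorine atom opposite C6. In `C1CCN[C@@H]1CN(C)C([C@H]1N(c2cc(C)cc(c2)Cl)C=Nc2c[c:15]([c:16]([cH:12]c21)-[c:13]1[cH:17]c(O)cc[c:10]1F)[CH3:11])=O`, compound Q, the rings meet at C16-C13. The ring of C16 is fused to a ring with two nitrogen atoms, and that fused ring carries a chloro-methyl-phenyl group on nitrogen and an amide chain ending in a pyrrolidine ring. The ring of C13 carries a fluorine atom at C10 and a hydroxy group on the carbon next to C17. In each the step is a rotation around the bond linking two aromatic rings, through the plane. The neighbours of each axis decide what meets what on the way through. Around C6-C4 of compound P, C8 bears an alkene or imine carbon, C7 bears a hydrogen, C5 bears a methyl group and C9 bears a hydrogen. Of the four atoms beside the axis of compound Q, C12 bears a hydrogen, C15 bears a methyl group, C17 bears a hydrogen and C10 bears a fluorine. At the saddle point C5 of compound P faces C7 and C9 faces C8. Going through the plane brings C15 of compound Q past C17 and C12 past C10. Both passes set a methyl-bearing carbon against a hydrogen-bearing carbon, and that part is alike. The other pass differs: a hydrogen-bearing carbon meets the alkene-bearing ring carbon in compound P and the fluorine-bearing carbon in compound Q.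

Now take each molecule in turn. At the start the twist about C6-C4 of compound P is about 70°, at the transition state 3°, at the end about 75°. Where C5 of compound P passes C7, H3···H7 closes to 1.88 Å at the saddle. A turn about C8-C1 of compound P comes with the motion. That bond joins the ring of C4 to the alkene chain. The angle between the two ring planes of compound Q goes from about 60° at the start to 0° at the saddle point and to about 55° at the end. At the saddle point, where C15 of compound Q meets C17, H11···H17 is down to 1.92 Å.

The energies come next, on one scale for both. Barriers start from the starting form, as gas-phase electronic energy. The climb from the start gives a barrier of 17.8 kcal/mol for compound P and a barrier of 9.9 kcal/mol for compound Q. A single starting conformer stands behind each barrier. The end of compound P lies at 0.1 kcal/mol against the start, which counts as level. The end minus the start of compound Q is 0.1 kcal/mol, too little to call one the lower. A single way over the top was located in each molecule, and others may exist. Setting the barriers side by side gives the comparison the question asks for. The barrier of compound P is 7.9 kcal/mol higher than that of compound Q. Away from the axes, the drawings carry different chains and fused rings. These are different molecules, so a gap in barrier need not come from the axis alone. Both paths were computed by one method. The potential was trained to match ωB97M-V/def2-TZVPD.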